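Read from `C[C:8](=[CH2:9])[CH:5]=[O:6].C1C[CH:4]=[CH:3]1>>C[C:8]1=[CH:5][O:6][C@@H:4]2CC[C@@H:3]2[CH2:9]1`, the bonds to be made are C9-C3 and O6-C4. As drawn, from left to right, this step is a hetero-Diels-Alder reaction of a heterodiene with an alkene. On the left stand two molecules. `[CH2:9]=[C:8](C)[CH:5]=[O:6]` is an unsaturated aldehyde: its chain runs from the methylene end C9 through C8, which bears a methyl group, to the aldehyde carbon C5, which bears one hydrogen, and on to the carbonyl oxygen O6. `[CH:4]1=[CH:3]CC1` is cyclobutene, a four-membered ring whose alkene carbons C3 and C4 each bear one hydrogen and one ring methylene. No bonded pair of atoms comes apart; what is lost are double bonds: C9-C8, C5-O6 and C3-C4 each drops to a single bond, and C8-C5 rises to a double bond. On the right stands one molecule, `C[C:8]1=[CH:5][O:6][C@@H:4]2CC[C@@H:3]2[CH2:9]1`, a bicycle: a six-membered ring of O6, C4, C3, C9, C8 and C5, fused at C3-C4 to a four-membered carbocycle. C3 and C4 are drawn as stereocentres. A reaction energy is the difference between the separate, relaxed molecules of the two sides; electronic energies in the gas phase are used throughout; one set of geometries, optimised at B3LYP-D3(BJ)/def2-SVP, serves both levels. From B3LYP-D3(BJ)/def2-SVP to B3LYP-D3(BJ)/def2-TZVP this step's reaction energy goes from -34.8 kcal/mol to -27.7 kcal/mol; that is a shift of +7.1 kcal/mol. In this class, with 174 steps counted, the median shift is +7.1 kcal/mol, with eight of ten between +6.6 kcal/mol and +7.9 kcal/mol; this step is among those counted and lies inside that span. Given a further step of the class, add 7.1 kcal/mol to its reaction energy at B3LYP-D3(BJ)/def2-SVP to estimate the one at B3LYP-D3(BJ)/def2-TZVP, allowing 0.8 kcal/mol, as far as that span reaches from the median; what the margin covers is the shift's spread among the counted steps, not the error of either level. Worked on this step, -34.8 kcal/mol plus 7.1 kcal/mol makes -27.7 kcal/mol: the value at B3LYP-D3(BJ)/def2-TZVP, to the tenth.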